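Start with what is drawn: `CCc1cccc([C:8]#[N+:9][S-:1])c1.Br[C:4]#[CH:7]>>CCc1cccc(-[c:8]2[n:9][s:1][c:4](Br)[cH:7]2)c1`. On the left, C8 carries a benzene ring with an ethyl group on it and is joined to N9, which is joined to S1; N9 bears the formal plus charge and S1 the formal minus. In the bromoalkyne, C4 carries the bromine and C7 carries the one hydrogen. On the right, a five-membered ring holds sulfur, nitrogen and three carbons, with the bromine still on its carbon and the ethyl-bearing ring still attached. Two bonds form: C8-C7 and S1-C4.

The step drawn here, read from left to right, is a 1,3-dipolar cycloaddition of a nitrile sulfide to an alkyne.

A chemist looking at these two partners would ask how hard the step should be. The forecaster reasoned that the nitrogen-sulfur link is weak and the sulfur large and soft. The forecaster thought the bromine should activate the alkyne. It expected that fragile dipole and that activated alkyne to make the climb easy. The forecaster also reasoned that two pi bonds would be traded for two sigma bonds. It mistakenly thought the weak pi part of the nitrogen-sulfur link would be used up, though as drawn that link is single and the pi bonds spent come from C8-N9 and C4-C7; it also thought that the new ring would gain from the aryl group conjugated to it. It expected that trade to pay off in energy.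

How high is the climb, then? For what follows, energies are given in electronic energy at ωB97M-V/def2-TZVP//B3LYP-D3(BJ)/def2-SVP in the gas phase, unless something else is named, and a barrier is counted from the separated molecules. From the two free molecules, the calculation gives a barrier in electronic energy above the separated molecules at ωB97M-V/def2-TZVP//B3LYP-D3(BJ)/def2-SVP in the gas phase that comes to 11.9 kcal/mol. On the height of that climb, the blind forecast of 11.0 kcal/mol for the barrier in electronic energy above the separated molecules at ωB97M-V/def2-TZVP//B3LYP-D3(BJ)/def2-SVP in the gas phase was 0.9 kcal/mol too low, which counts as a hit.

The count can also start elsewhere. Take the complex that the two partners form as the zero. That start yields a barrier in electronic energy above the complex of the two partners at ωB97M-V/def2-TZVP//B3LYP-D3(BJ)/def2-SVP in the gas phase that comes to 17.7 kcal/mol.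

What do other levels make of the same structures? The barrier in electronic energy above the separated molecules in the gas phase, always with the saddle point and the minima on both sides as optimised at B3LYP-D3(BJ)/def2-SVP, comes to 8.0 kcal/mol at B3LYP-D3(BJ)/def2-SVP, 13.7 kcal/mol at M06-2X/def2-TZVP, 12.0 kcal/mol at ωB97X-D/def2-SVP and 11.9 kcal/mol at ωB97M-V/def2-TZVP. Set against the geometry's own level, going from B3LYP-D3(BJ)/def2-SVP to M06-2X/def2-TZVP//B3LYP-D3(BJ)/def2-SVP, in electronic energy in the gas phase, raises the barrier, counted from the separated molecules, by 5.7 kcal/mol. Likewise, going from B3LYP-D3(BJ)/def2-SVP to ωB97X-D/def2-SVP//B3LYP-D3(BJ)/def2-SVP, in electronic energy in the gas phase, raises the barrier, counted from the separated molecules, by 4.0 kcal/mol.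

Now to where the step leads. The step has a -90.0 kcal/mol reaction energy in electronic energy between the separate, relaxed molecules of the two sides at ωB97M-V/def2-TZVP//B3LYP-D3(BJ)/def2-SVP in the gas phase. The blind forecast of -75.0 kcal/mol for the reaction energy in electronic energy between the separate, relaxed molecules of the two sides at ωB97M-V/def2-TZVP//B3LYP-D3(BJ)/def2-SVP in the gas phase was 15.0 kcal/mol too high. The path has a -84.1 kcal/mol reaction energy in electronic energy between the minima at the two ends of the path at ωB97M-V/def2-TZVP//B3LYP-D3(BJ)/def2-SVP in the gas phase. It also has a -76.0 kcal/mol reaction energy in electronic energy between the minima at the two ends of the path at B3LYP-D3(BJ)/def2-SVP in the gas phase.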